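Look at the molecule as drawn, `N#C[C@H](O)[CH2:7][OH:1]`, and see what sits where. C7 is a methylene carbon that carries the hydroxyl oxygen O1, and O1 carries H1. One of the hydrogens on C7 is H7. The neighbouring carbon is a stereocentre with a cyano group and a second hydroxyl group on it, and neither of these two groups is attached to a reacting atom. The products are `[H][H]` and the aldehyde `N#C[C@H](O)C=O`.

What has to happen? C7-H7 breaks, O1-H1 breaks, and H1-H7 forms as the new bond of dihydrogen. O1-C7 rises to a double bond. The four reacting atoms O1, C7, H7 and H1 make up a ring of four atoms at the transition state.

What would you say with nothing but these drawings? The forecaster reasoned that the two leaving hydrogens must meet in a cramped four-membered arrangement, and it reasoned that the carbonyl pi bond must be built while two sigma bonds are still in place. It thought that the cyano group and the second hydroxyl group would give no help, and so the forecaster expected a barrier typical of such eliminations. The forecaster judged H1 the more acidic and more mobile hydrogen, so O1-H1 should change before C7-H7. It assumed that the products lie above the alcohol in energy, so the transition state should be late. A single transition state without a resting place on the way was expected as well.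

Now walk along the path yourself. Two conventions are needed. For the energies, what follows is electronic energy at B3LYP-D3(BJ)/def2-SVP in the gas phase wherever nothing else is named, with each barrier counted from the minimum at the reactant end of the path. For the bonds, the bond orders are of Wiberg's kind, in the IAO basis.

Where do the two hydrogens stand on the reactant side of the summit? Keep your eye on H1 between O1 and H7: at 23% of the stretch of the path in which the bonds change the electronic energy at B3LYP-D3(BJ)/def2-SVP in the gas phase is 75.7 kcal/mol above the minimum at the reactant end of the path, with H1-H7 at 1.21 Å (bond order 0.07), C7-H7 at 1.30 Å (0.72), O1-H1 at 1.22 Å (0.49).

Next, how high is the summit? The path tops out at a barrier of 91.4 kcal/mol in electronic energy above the minimum at the reactant end of the path at B3LYP-D3(BJ)/def2-SVP in the gas phase. A single-point energy on the same geometry yields a barrier of 93.3 kcal/mol in electronic energy above the minimum at the reactant end of the path at ωB97M-V/def2-TZVP//B3LYP-D3(BJ)/def2-SVP in the gas phase. On the height, then: the blind forecast of 84.0 kcal/mol for the barrier in electronic energy above the minimum at the reactant end of the path at B3LYP-D3(BJ)/def2-SVP in the gas phase lies 7.4 kcal/mol under the calculated value.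

And where along the way does that summit sit? In the calculation the transition state lies at 42% of the stretch of the path in which the bonds change. The blind forecast that the transition state would be late does not hold: judged by how far the bond changes have come, the transition state is central.

Step over to the product side and look at the same three distances again, this time with your eye on the pair H1 and H7: at 52% of the stretch of the path in which the bonds change the electronic energy at B3LYP-D3(BJ)/def2-SVP in the gas phase is 87.6 kcal/mol above the minimum at the reactant end of the path, with H1-H7 at 0.88 Å (bond order 0.44), C7-H7 at 1.50 Å (0.24), O1-H1 at 1.55 Å (0.04).

Does the ride have a pause anywhere? As to the course of the path, the blind forecast that the path would run in one stage holds: along the path the bonds change in one stage.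

That leaves the sequence of the two breaking bonds. For the bond to oxygen, O1-H1 reaches half of its change at 26% of the stretch of the path in which the bonds change; for the bond to carbon, C7-H7 reaches half of its change at 38% of that stretch. The blind forecast that O1-H1 would change before C7-H7 along the path has the numbers leaning in its favour: they put O1-H1 ahead, though not by enough on every measure for a firm call.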